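What does one see first in `CC(=O)[C:8]1=[C:7]([NH2:4])[CH2:3]1`? The forecaster thought at once of a three-membered ring that should open. As drawn, C3, C7 and C8 make up that ring; C7 bears the amino nitrogen N4, C8 bears the acetyl group, and C3 is a methylene carbon. In the product `CC(=O)[C:8]([C-:7]=[NH2+:4])=[CH2:3]` the ring is gone. C3-C7 breaks, and the methylene carbon stays attached to C8 alone. The drawing puts a negative formal charge on C7 and a positive one on N4.

How did the reasoning go on from there? The forecaster pictured the open species as a divalent carbon at C7 with the amino group feeding into it. It reasoned that the acetyl group would take up density from the other side, and that this pairing should make the opening easier than in a ring that has neither group. The forecaster argued that the release of the small ring would push the reaction along. It also reasoned that support from N4 would arrive while the bond is still stretching, so that the top should come at a moderate stretch of C3-C7. From this the forecaster inferred a transition state placed centrally between the two ends. The forecaster judged the product to be a species that would still lie rather high, so it expected no great release of energy. The barrier was thought to be moderate.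

What has to be known first is the geometry. How long is the ring bond to begin with, and how long at the top? The optimised structures show C3-C7 measuring 1.49 Å at the reactant end of the path and C3-C7 measuring 2.03 Å at the transition state. On that distance, the forecast of 1.95 Å for C3-C7 was 0.08 Å too short, which counts as a hit.

A length alone does not tell how far the electrons have moved. Before asking that, a convention is needed: by bond order is meant the Wiberg bond order in the IAO basis, by charge the IAO charge, at B3LYP-D3(BJ)/def2-SVP. The saddle point, where the reacting atoms form a ring of three atoms, has a C3-C7 bond order of 0.65 at the transition state. Its neighbours in the ring carry a C8-C7 bond order of 1.55 and a C3-C8 bond order of 1.20. The link to nitrogen stands at a C7-N4 bond order of 1.42. Do these changes come in separate phases? In the calculation, along the path the bonds change in one stage. And how far along is the breaking bond? By the same count, C3-C7 has made 39% of its change in bond order at the transition state. Where the top lies on the path is then settled: the blind forecast that the transition state would be central does not hold: the saddle point is early.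

Does charge pile up on the carbons that part? For C7 the analysis assigns a charge of 0.14 e on C7 at the reactant end of the path and a charge of 0.02 e on C7 at the transition state. For C3 it assigns a charge of -0.25 e on C3 at the reactant end of the path and a charge of -0.27 e on C3 at the transition state.

Now the energies, and with them a second convention: the level is ωB97M-V/def2-TZVP//B3LYP-D3(BJ)/def2-SVP in the gas phase and the energies are given in electronic energy, unless something else is named; a barrier is counted from the minimum at the reactant end of the path. What separates the two ends? The path connects minima with a reaction energy of 5.8 kcal/mol in electronic energy between the minima at the two ends of the path at ωB97M-V/def2-TZVP//B3LYP-D3(BJ)/def2-SVP in the gas phase. How high is the climb, and does the answer hang on the functional? One check is a 37.1 kcal/mol barrier in electronic energy above the minimum at the reactant end of the path at B3LYP-D3(BJ)/def2-SVP in the gas phase. Another is a 41.3 kcal/mol barrier in electronic energy above the minimum at the reactant end of the path at M06-2X/def2-TZVP//B3LYP-D3(BJ)/def2-SVP in the gas phase. The reference value is a 39.8 kcal/mol barrier in electronic energy above the minimum at the reactant end of the path at ωB97M-V/def2-TZVP//B3LYP-D3(BJ)/def2-SVP in the gas phase. Set against it, the blind forecast of 22.0 kcal/mol for the barrier in electronic energy above the minimum at the reactant end of the path at ωB97M-V/def2-TZVP//B3LYP-D3(BJ)/def2-SVP in the gas phase was 17.8 kcal/mol too low.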